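`C/[N:3]=[CH:9]/[CH:4]=[C:8](/[N+](=O)[O-])[CH3:6]>>C[NH:3]/[CH:9]=[CH:4]\[C:8]([N+](=O)[O-])=[CH2:6]`

`C/[N:3]=[CH:9]/[CH:4]=[C:8](/c1cccc(Cl)c1)[CH3:6]>>C[NH:3]/[CH:9]=[CH:4]\[C:8](c1cccc(Cl)c1)=[CH2:6]`

The two reactions drawn here belong to one class: read from left to right, each is a [1,5] sigmatropic shift of hydrogen from a methyl group, cis to the imine carbon and facing the lone pair of nitrogen, to the nitrogen of a 1-azadiene, giving a dienamine.

Both reactions share one chain of atoms and one set of bond changes. In the nitro member and the 3-chlorophenyl member alike, the reactant has a chain running from N3 through C9 and C4 to C8, with double bonds between N3 and C9 and between C4 and C8. N3 carries a methyl group, and C8 carries the methyl carbon C6, which holds H6. In both reactions the H6-N3 bond forms and the H6-C6 bond breaks. In the same step, C6-C8 rises to a double bond and C4-C9 rises to a double bond, while C8-C4 drops to a single bond and C9-N3 drops to a single bond. The one group that differs stands on C8. In the nitro member, C8 is bonded to the nitrogen of a nitro group; in the 3-chlorophenyl member, C8 is bonded to a ring carbon of a benzene ring with chlorine at the meta position. C8 is directly bonded to C6, the carbon of the breaking bond, and lies three bonds from N3. Each product is a dienamine: N3 carries the former H6, its methyl group and C9, C9 and C4 are doubly bonded, and C8 is doubly bonded to the methylene carbon C6.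

The numbers compared are barriers at B3LYP-D3(BJ)/def2-SVP in the gas phase; the two barriers have the same kind of zero: the reactant at its lowest located minimum; gaps of 1.0 kcal/mol or less are left uncalled; both kinds of energy are computed on one set of geometries, optimised at B3LYP-D3(BJ)/def2-SVP, with the harmonic frequencies from there; the free energies are for 298.15 K, each molecule taken as an ideal gas at 1 atm. The nitro member comes to a barrier of 26.5 kcal/mol in electronic energy, the 3-chlorophenyl member to one of 25.4 kcal/mol; between the two lies a gap of 1.1 kcal/mol, the 3-chlorophenyl member being the lower. In free energy the barrier is 24.3 kcal/mol for the nitro member and 23.2 kcal/mol for the 3-chlorophenyl member; between the two lies a gap of 1.1 kcal/mol, the 3-chlorophenyl member being the lower. Between electronic energy and free energy the two barriers move by -2.2 kcal/mol (the nitro member) and -2.2 kcal/mol (the 3-chlorophenyl member): taken as the 3-chlorophenyl member's barrier less the nitro member's, the gap is -1.1 kcal/mol before the change and after, the same to the tenth. Over 163 counted pairs, made of 135 reactions of this class, a gap moves by 0.3 kcal/mol in the median where a barrier moves by 1.9 kcal/mol (sizes alone), and by 0.7 kcal/mol or less in eight pairs of ten; 91 of the pairs have a gap that is called in electronic energy: in free energy the order is kept in 83 of these, turned round in none and too close to call in 8; the class's count takes in this pair too. Should a further pair of this class come up, what the gap is in electronic energy serves as the estimate in free energy, and eight of ten stay within 0.7 kcal/mol of that; a barrier by itself moves by 1.9 kcal/mol in the median, at least twice as far as a gap (0.3 kcal/mol); what is counted is what the change of the kind of energy does to a pair's gap, not the error of the harmonic treatment. Here the gap moves by 0.0 kcal/mol, which is within the allowance of 0.7 kcal/mol; the order of the two holds, with the 3-chlorophenyl member the lower in electronic energy as in free energy.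

How often such an estimate holds was counted on some computed cases of the class; for further cases it may hold less often.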